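`O[CH:9]=[O:7].C[CH:3](C)[CH2:4][NH2:1]`

As drawn, the carbonyl carbon C9 carries a hydroxyl group and one hydrogen, while C3 carries two methyl groups and one hydrogen, with the methylene carbon C4 beside it and the amino nitrogen N1 on C4: `O[CH:9]=[O:7].C[CH:3](C)[CH2:4][NH2:1]>>C[CH:3](C)[CH:9](O)[OH:7].[NH:1]=[CH2:4]`. This step is classed by the bonds that change in it: a carbon-carbon bond forms, a hydrogen-oxygen bond forms, a carbon-carbon bond breaks, a hydrogen-nitrogen bond breaks, a carbon-nitrogen single bond becomes a double bond and a carbon-oxygen double bond becomes a single bond; the other members are steps that start from two molecules, taken from a public data set and computed anew, that share this pattern. The class takes in which changing bonds share an atom and leaves out all else in a structure; in size the members go up to 10 non-hydrogen atoms. The two starting molecules are formic acid, with O7 as its carbonyl oxygen, and isobutylamine, a primary amine with H1 as one of the two hydrogens on N1. The amine comes apart in this step. C3-C4 breaks, and the isopropyl unit built on C3 is joined to the acid carbon through the new bond C3-C9. N1-H1 breaks, and H1 is taken up by the carbonyl oxygen as H1-O7 forms. C9-O7 drops to a single bond, and C4-N1 rises to a double bond. At the saddle point the reacting atoms C3, C4, N1, H1, O7 and C9 form a ring of six atoms. Two molecules come out. One is a diol in which C9 now bears two hydroxyl groups, one hydrogen and the isopropyl group. The other is methanimine, with C4 as its methylene end and N1 bearing one hydrogen. The geometries come from B3LYP-D3(BJ)/def2-SVP; the barriers, electronic energies in the gas phase, count from the separated molecules. The barrier of this step: 77.0 kcal/mol at B3LYP/def2-SVP; 70.4 kcal/mol at B3LYP-D3(BJ)/def2-SVP; the move, -6.6 kcal/mol. In its class, 98 steps computed alike, the same change comes to -7.1 kcal/mol in the median and to between -8.4 kcal/mol and -5.4 kcal/mol in eight of ten: this step lies inside that span. Take the barrier at B3LYP/def2-SVP of a next step computed alike and add the median of its class; the barrier at B3LYP-D3(BJ)/def2-SVP should lie within 1.7 kcal/mol of that: it held in eight of ten or more of these steps. With nothing added this step's barriers at B3LYP/def2-SVP and at B3LYP-D3(BJ)/def2-SVP lie 6.6 kcal/mol apart; adding the median gives 69.9 kcal/mol and leaves 0.5 kcal/mol: within the allowance. This step is one of the 98 steps counted.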